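`Br[c:5]1nc[cH:7][n:2][n:8]1.c1ccc(CC[C:4]#[CH:6])cc1`

Let us begin with what the drawing tells us. One molecule is a six-membered ring holding three nitrogens and three carbons. A bromine sits on C5, and C5 stands between N8 and the third ring nitrogen, the one that carries no label. C7 carries a hydrogen, and its neighbours are N2 and an unlabelled ring carbon that also bears a hydrogen. N2 and N8 are bonded to each other. Counting round the ring from C5 through N8 and N2 brings us to C7, so these two carbons lie opposite each other. The other molecule is a terminal alkyne: C6 carries a hydrogen, and C4 carries a two-carbon chain that ends in a phenyl ring.

Written out, the step is `Br[c:5]1nc[cH:7][n:2][n:8]1.c1ccc(CC[C:4]#[CH:6])cc1>>Br[c:5]1nc[cH:7][cH:6][c:4]1CCc1ccccc1.[N:2]#[N:8]`. As drawn, from left to right, this step is a Diels-Alder reaction of a triazine or pyridazine with an alkyne in which dinitrogen leaves in the same kinetic step. From the saddle point the path followed at this level leads down to the aromatic ring and dinitrogen and passes the bicyclic adduct's geometry without stopping at a minimum.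

Comparing the two sides, we can name the bonds at stake. C5-C4 and C7-C6 are new bonds; C5-N8 and N2-C7 break. N2 and N8 leave the ring as dinitrogen, and the two alkyne carbons take their places, C4 beside C5 and C6 beside C7. The bromine stays on C5, now in a six-membered ring with one nitrogen, next to the chain on C4. Three matters stay open on the board: where the transition state lies, how high it stands, and in what order the four bonds change.

Before any numbers go up, we agree on terms: the setting, unless another is named: electronic energy, B3LYP-D3(BJ)/def2-SVP, the gas phase, with a barrier measured from the complex of the two partners. For the bonds, the charges are IAO charges and the bond orders are of Wiberg's kind, in the IAO basis.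

Where does the transition state lie? The transition state is reached at 17% of the stretch of the path in which the bonds change. The atom pairs to watch are C5 with C4 and C7 with C6, and then the ring bonds C5-N8 and N2-C7. 17% into the stretch of the path in which the bonds change, the electronic energy at B3LYP-D3(BJ)/def2-SVP in the gas phase stands at 25.8 kcal/mol above the complex of the two partners; C5-C4 is 2.43 Å long (bond order 0.25), C7-C6 is 1.99 Å long (0.44), C5-N8 is 1.37 Å long (1.26), N2-C7 is 1.39 Å long (1.22).

How high is that saddle point? The climb comes out as a barrier of 25.8 kcal/mol above the complex of the two partners, in electronic energy at B3LYP-D3(BJ)/def2-SVP in the gas phase. Beside it, the calculation gives a barrier of 28.1 kcal/mol above the complex of the two partners, in electronic energy at ωB97M-V/def2-TZVP//B3LYP-D3(BJ)/def2-SVP in the gas phase.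

How far have the four bonds come at the transition state? The four forming and breaking bonds have made 20% of their change in bond order at the transition state, on average: by that measure (under 40% early, over 60% late) it is early; where it lies on the way, in per cent of the stretch, is another measure. And how does C7-C6 compare with C5-N8 there? C7-C6 is further along than C5-N8 at the transition state.

Do the four bonds change together or one after the other? Along the path C5-C4 changes before C5-N8, and along the path C7-C6 changes before N2-C7. For the two ring bonds, along the path C5-N8 and N2-C7 change together. The path runs in two stages through a single transition state, with no minimum between them.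

We turn back to C5-N8 and N2-C7, and keep C5-C4 and C7-C6 in view. 98% into the stretch of the path in which the bonds change, the electronic energy at B3LYP-D3(BJ)/def2-SVP in the gas phase stands at 64.6 kcal/mol below the complex of the two partners; C5-C4 is 1.42 Å long (bond order 1.28), C7-C6 is 1.41 Å long (1.37), C5-N8 is 2.25 Å long (0.10), N2-C7 is 2.24 Å long (0.10). From the point at 98% of that stretch the energy has 34.0 kcal/mol yet to fall to the minimum at the product end of the path. The calculation gives a reaction energy of -98.6 kcal/mol between the minima at the two ends of the path, in electronic energy at B3LYP-D3(BJ)/def2-SVP in the gas phase.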